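In the azide `C[Si](C)(C)C[N:4]=[N+:2]=[N-:5]`, N4 is the substituted end of the three-nitrogen chain: it carries a methylene carbon, and that carbon carries a silicon atom with three methyl groups. N2 stands in the middle of the chain with a formal positive charge, and N5 is the terminal nitrogen, with a formal negative charge and no substituent. In the alkene `[CH2:7]=[CH:9]C`, C9 bears a methyl group and one hydrogen, whereas C7 is a methylene end with two hydrogens. The reaction as drawn is `C[Si](C)(C)C[N:4]=[N+:2]=[N-:5].C[CH:9]=[CH2:7]>>C[Si](C)(C)C[N:4]1[N:2]=[N:5][CH2:7][C@@H:9]1C`. The step drawn here, read from left to right, is a 1,3-dipolar cycloaddition of an azide to an alkene. Two bonds form, N4-C9 and N5-C7. The drawing pairs the substituted nitrogen with the substituted carbon, and the terminal nitrogen with the methylene end. N4-N2 drops to a single bond, and C9-C7 drops to a single bond. N4 ends up with three neighbours, namely N2, C9 and the methylene carbon of the silylated group, while N5 keeps N2 and gains C7 as its second neighbour. The product `C[C@H:9]1[CH2:7][N:5]=[N:2][N:4]1C[Si](C)(C)C` holds a ring of five atoms and carries no formal charge. C9 is a stereocentre of that ring and keeps its methyl group. N2 keeps its two nitrogen neighbours, N4 and N5. The silicon atom stands outside the ring, two bonds away from N4.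

The drawings settle which atoms join; the energies and the state of the bonds along the path come from the calculation. Unless the sentence names something else, read every energy as electronic energy at B3LYP-D3(BJ)/def2-SVP in the gas phase and every barrier as measured from the complex of the two partners. Charges are IAO charges and bond orders are Wiberg bond orders in the IAO basis. The path runs in one stage. Where does the transition state lie? The transition state is reached at 43% of the stretch of the path in which the bonds change. How high is the barrier? The climb comes out as a barrier of 18.5 kcal/mol at B3LYP-D3(BJ)/def2-SVP in the gas phase, in electronic energy, above the complex of the two partners. Beside it stands a barrier of 22.4 kcal/mol at ωB97M-V/def2-TZVP//B3LYP-D3(BJ)/def2-SVP in the gas phase, in electronic energy, above the complex of the two partners. How far have the two forming bonds come at the transition state? Early or late is judged here by the bond orders: on average the two forming bonds have come 34% of their way at the transition state (early under 40%, late over 60%), which makes it early; the place on the way, in per cent of the stretch, is a second measure.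

Attention now goes to N4-C9 and N5-C7: 50% of the way along the stretch of the path in which the bonds change, the electronic energy at B3LYP-D3(BJ)/def2-SVP in the gas phase lies 18.0 kcal/mol above the complex of the two partners; N4-C9 measures 2.10 Å (bond order 0.38), N5-C7 measures 2.09 Å (0.44). Then the same atoms, N4, C9, N5 and C7, come back into view: 98% of the way along that stretch, the energy lies at -14.7 kcal/mol; N4-C9 measures 1.62 Å (bond order 0.88), N5-C7 measures 1.55 Å (0.96). The path goes on beyond the point at 98% of that stretch: the energy there is still 10.4 kcal/mol above the minimum at the product end of the path. The calculation gives a reaction energy of -25.1 kcal/mol at B3LYP-D3(BJ)/def2-SVP in the gas phase, in electronic energy, between the minima at the two ends of the path.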